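`C[C:4]([O:3][C@H:9](CO)[CH:2]=[CH2:6])=[CH2:7]`

Two bonds carry this step: C7-C6 forms and O3-C9 breaks. The starting material is `C[C:4]([O:3][C@H:9](CO)[CH:2]=[CH2:6])=[CH2:7]`, where O3 links the vinyl carbon C4 to the allylic carbon C9. C4 bears a methyl group and the methylene end C7. C9 bears a hydroxymethyl group and the vinyl unit made of C2 and C6. As the two ends C7 and C6 join, C4-O3 rises to a double bond and C9-C2 rises to a double bond. C7-C4 drops to a single bond and C2-C6 drops to a single bond. What comes out is the open-chain ketone `C[C:4](=[O:3])[CH2:7][CH2:6]/[CH:2]=[CH:9]/CO`, with its alkene now between C2 and C9 and the hydroxymethyl group still on C9.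

At the saddle point the reacting atoms form a ring of six atoms, and the optimised structure has it as a boat. The saddle point and the minima on both sides were optimised at B3LYP-D3(BJ)/def2-SVP; every other level here is a single point on those geometries.

How high is the climb to that ring, and what does the number look like when other levels are asked? A word on bookkeeping comes before the energies: unless something else is named, an energy here is an electronic energy at B3LYP-D3(BJ)/def2-SVP in the gas phase, and a barrier is counted from the reactant at its lowest located minimum. For the geometry's own level the result is a barrier in electronic energy above the reactant at its lowest located minimum at B3LYP-D3(BJ)/def2-SVP in the gas phase that comes to 26.0 kcal/mol. The reaction as a whole comes with a reaction energy of -17.9 kcal/mol in electronic energy between the separate, relaxed molecules of the two sides at B3LYP-D3(BJ)/def2-SVP in the gas phase.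

Next the same functional name with another basis set. Here the calculation finds a barrier in electronic energy above the reactant at its lowest located minimum at B3LYP/6-31G(d)//B3LYP-D3(BJ)/def2-SVP in the gas phase that comes to 27.0 kcal/mol. As for the shift, set against B3LYP-D3(BJ)/def2-SVP, B3LYP/6-31G(d)//B3LYP-D3(BJ)/def2-SVP raises the barrier, counted from the reactant at its lowest located minimum, by 1.1 kcal/mol, both in electronic energy in the gas phase. The ketone side comes out with a reaction energy of -19.7 kcal/mol in electronic energy between the separate, relaxed molecules of the two sides at B3LYP/6-31G(d)//B3LYP-D3(BJ)/def2-SVP in the gas phase.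

Then the next level by name, which yields a barrier in electronic energy above the reactant at its lowest located minimum at PBE0-D3(BJ)/def2-TZVP//B3LYP-D3(BJ)/def2-SVP in the gas phase that comes to 28.7 kcal/mol. Set against B3LYP-D3(BJ)/def2-SVP, PBE0-D3(BJ)/def2-TZVP//B3LYP-D3(BJ)/def2-SVP raises the barrier, counted from the reactant at its lowest located minimum, by 2.7 kcal/mol, both in electronic energy in the gas phase. Its value for the whole step is a reaction energy of -19.2 kcal/mol in electronic energy between the separate, relaxed molecules of the two sides at PBE0-D3(BJ)/def2-TZVP//B3LYP-D3(BJ)/def2-SVP in the gas phase.

One level remains, and it returns a barrier in electronic energy above the reactant at its lowest located minimum at ωB97X-D/def2-SVP//B3LYP-D3(BJ)/def2-SVP in the gas phase that comes to 33.5 kcal/mol. For the overall change it has a reaction energy of -19.6 kcal/mol in electronic energy between the separate, relaxed molecules of the two sides at ωB97X-D/def2-SVP//B3LYP-D3(BJ)/def2-SVP in the gas phase. Set against B3LYP-D3(BJ)/def2-SVP, ωB97X-D/def2-SVP//B3LYP-D3(BJ)/def2-SVP raises the barrier, counted from the reactant at its lowest located minimum, by 7.5 kcal/mol, both in electronic energy in the gas phase.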